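Question: what does this step do to its bonds, and where does the shift of its computed barrier stand within its class? The groups at the reacting atoms are read off the drawing: `C[C:9](/[CH:5]=[C:3](/c1cccc(Cl)c1)[CH:4]=[CH2:7])=[C:8]=O>>C[C:9]1=[CH:5][C:3](c2cccc(Cl)c2)=[CH:4][CH2:7][C:8]1=O`. As drawn, from left to right, this step is a six-electron ring closure of a dienylketene to a cyclohexa-2,4-dienone. The reactant is an open chain with a ketene at one end and a terminal methylene at the other. C8 is the ketene carbon: it carries the oxygen by a double bond and is doubly bonded to C9 as well. C9 carries a methyl group and is joined by a single bond to C5. C5 bears one hydrogen and stands in a double bond to C3. C3 carries the meta-chlorophenyl group and is joined by a single bond to C4. C4 bears one hydrogen and stands in a double bond to C7, the methylene carbon. The two ends of the chain, C8 and C7, are the atoms that join. C8-C7 forms, and the product has a six-membered ring of C8, C7, C4, C3, C5 and C9. C8-C9 drops to a single bond. C4-C7 drops to a single bond. C5-C3 drops to a single bond. C9-C5 rises to a double bond. C3-C4 rises to a double bond. In the product, C8 is a ketone carbon with C9 and C7 as its neighbours. The level is B3LYP-D3(BJ)/def2-SVP throughout, and the kind of energy is electronic; a solvent model enters by single points alone, on the geometries optimised in the gas phase; a barrier is counted from the minimum at the reactant end of the path. In the gas phase this step's barrier is 6.3 kcal/mol; in a conductor-like polarizable continuum model of acetonitrile it is 5.9 kcal/mol: the change of medium shifts the barrier by -0.4 kcal/mol. Across the 67 steps counted in this class, this change of medium moves the barrier by -0.4 kcal/mol in the median; -0.5 kcal/mol to -0.1 kcal/mol covers eight of ten steps; this step belongs to those counted and lies within that span. Should a further step of the class come up, its barrier in the gas phase less 0.4 kcal/mol stands for the one in the conductor-like model of acetonitrile; the margin that goes with the estimate is 0.3 kcal/mol, the farthest that the span runs from its median; no error of a continuum model is in that margin, only the spread of the shift; at 0.3 kcal/mol the margin is over half of the median's 0.4 kcal/mol: the rule says which way the barrier shifts rather than how far. Put to this step, the rule gives 6.3 kcal/mol less 0.4 kcal/mol, or 5.9 kcal/mol: to the tenth the barrier computed in the conductor-like model of acetonitrile; had nothing been taken off, 0.4 kcal/mol would lie between the two.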